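The methylthio member: `CC(=O)[N-:3][N+:1](C)=[CH2:7].CS[C:5]#[CH:6]>>CS[C:5]1=[CH:6][N:3](C(C)=O)[N:1](C)[CH2:7]1`. The methyl member: `CC(=O)[N-:3][N+:1](C)=[CH2:7].C[C:5]#[CH:6]>>CC(=O)[N:3]1[N:1](C)[CH2:7][C:5](C)=[CH:6]1`. The pair shown is made of two reactions of a single class: each time, from left to right as drawn, a 1,3-dipolar cycloaddition of an azomethine imine to an alkyne.

Both members start from the same azomethine imine. Its N1 carries a methyl group and a positive charge and is double-bonded to C7, a methylene end; its N3 carries an acetyl group and a negative charge and is bonded to N1. Beside it on the left-hand side stands a terminal alkyne, with a triple bond between C5 and C6 and a hydrogen on C6. The right-hand side is, for each member, one neutral molecule built on a five-membered ring of two nitrogens and three carbons. Two bonds form that the left-hand side lacks: C7-C5 and N3-C6. The ring runs N1, N3, C6, C5, C7 and back to N1. The C7-N1 double bond drops to a single bond, the C5-C6 triple bond drops to a double bond, and the charges on N1 and N3 are gone. The one group that is changed is the substituent on C5: the methylthio member has a methylthio group there, bonded through sulfur, and the methyl member has a methyl group. On the left-hand side this group stands on an alkyne carbon, on the right-hand side on a ring carbon; on both sides that carbon is C5, an atom whose bonds change.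

Neither the kind of energy nor the medium changes: each number is an electronic reaction energy in the gas phase; a reaction energy is, for both members, the difference between the separate, relaxed molecules of the two sides, left-hand side subtracted from right-hand side; the structures of reactants and products were optimised once, at B3LYP-D3(BJ)/def2-SVP, and both levels use them; which member has the lower, that is the more negative, reaction energy is said only for differences above 1.0 kcal/mol. At B3LYP-D3(BJ)/def2-SVP, -66.3 kcal/mol is computed as the reaction energy of the methylthio member, -63.5 kcal/mol as that of the methyl member; the two differ by 2.8 kcal/mol, with the methylthio member the lower. The reaction energies at B3LYP-D3(BJ)/def2-TZVP are -58.0 kcal/mol (the methylthio member) and -55.5 kcal/mol (the methyl member), so that the methylthio member lies 2.5 kcal/mol lower. The difference, the methyl member's reaction energy less the methylthio member's, is itself a reaction energy: that of a formal exchange, the methyl member's reaction run forwards and the methylthio member's run backwards. Between B3LYP-D3(BJ)/def2-SVP and B3LYP-D3(BJ)/def2-TZVP the shifts in reaction energy are +8.3 kcal/mol for the methylthio member, +8.0 kcal/mol for the methyl member; with its sign, the difference is +2.8 kcal/mol before and +2.5 kcal/mol after the change, 0.3 kcal/mol apart. From 257 reactions of this class 263 pairs were formed and counted: by size, reaction energies shift by 9.1 kcal/mol in the median and differences change by 0.4 kcal/mol; eight in ten differences change by no more than 0.8 kcal/mol; ranking is possible at B3LYP-D3(BJ)/def2-SVP for 197 pairs: at B3LYP-D3(BJ)/def2-TZVP the ranking comes out the same in 189, opposite in none, too close to call in 8; this pair was itself counted for the class. If a further pair from the class is to be judged, the difference at B3LYP-D3(BJ)/def2-SVP is kept as the estimate at B3LYP-D3(BJ)/def2-TZVP, with 0.8 kcal/mol either way covering eight cases out of ten; the ranking is kept in 189 of 197 ranked pairs; a difference changes by 0.4 kcal/mol in the median, a reaction energy on its own shifts by 9.1 kcal/mol: at least twice as much; whether either level is right in itself, these counts do not say. Held against that rule, this pair's difference changes by 0.3 kcal/mol, within the rule's 0.8 kcal/mol; the methylthio member stays the lower member, at B3LYP-D3(BJ)/def2-SVP and at B3LYP-D3(BJ)/def2-TZVP.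

How often such an estimate holds was counted on some computed cases of the class; for further cases it may hold less often.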